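`c1cc([C@@H:2]([F:7])[CH2:6][SiH3:4])ccn1`

One group changes between these two molecules, the group on C2: a 4-pyridyl ring in one, a tert-butyl group in the other. Everything else stays put. Drawn with labels, the 4-pyridyl partner is `c1cc([C@@H:2]([F:7])[CH2:6][SiH3:4])ccn1` and the tert-butyl partner is `CC(C)(C)[C@@H:2]([F:7])[CH2:6][SiH3:4]`. Each carries fluorine on C2 and silicon on the neighbouring carbon, C6.

Each hands its fluorine over to silicon: `c1cc([C@@H:2]([F:7])[CH2:6][SiH3:4])ccn1>>[F:7][SiH3:4].c1cc([CH:2]=[CH2:6])ccn1` for the 4-pyridyl member and `CC(C)(C)[C@@H:2]([F:7])[CH2:6][SiH3:4]>>CC(C)(C)[CH:2]=[CH2:6].[F:7][SiH3:4]` for the tert-butyl member. In the scheme as drawn, Si4-F7 forms, Si4-C6 breaks, C2-F7 breaks, and C6-C2 rises to a double bond. The two products are a silicon fluoride and an alkene that keeps the varied group on C2.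

The swapped group stands directly on C2, an atom that loses its bond to fluorine and ends up in the alkene. That leaves three things open for me. How high is the barrier with each group? What happens at the bond that breaks on C2 when the group beside it is swapped? And where does each reaction end up?

For the energies in what comes next, barriers are counted from the reactant at its lowest located minimum; unless something else is named they are given in electronic energy, in the gas phase, at ωB97M-V/def2-TZVP//B3LYP-D3(BJ)/def2-SVP. On the barrier, going from the 4-pyridyl member to the tert-butyl member lowers the barrier in electronic energy above the reactant at its lowest located minimum at ωB97M-V/def2-TZVP//B3LYP-D3(BJ)/def2-SVP in the gas phase by 1.9 kcal/mol, from 31.5 kcal/mol to 29.6 kcal/mol.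

Next come the two transition states, taken side by side. For how far each bond has come, the bond orders are of Wiberg's kind, in the IAO basis, at B3LYP-D3(BJ)/def2-SVP.

The swapped group stands on C2. The bond to ask about now is C2-F7, the one attached to that very carbon. How stretched is it in each member? C2-F7 at the transition state of the 4-pyridyl member, 1.92 Å, is shorter than that bond at the transition state of the tert-butyl member, 1.97 Å.

Now the whole set of three bonds, one member at a time. The 4-pyridyl member shows 1.88 Å for Si4-F7 and 2.08 Å for Si4-C6 and 1.92 Å for C2-F7 at the transition state of the 4-pyridyl member, and at the transition state of the 4-pyridyl member, Si4-C6 is less advanced than C2-F7. The tert-butyl member shows 1.87 Å for Si4-F7 and 2.09 Å for Si4-C6 and 1.97 Å for C2-F7 at the transition state of the tert-butyl member, and C2-F7 is further along than Si4-C6 at the transition state of the tert-butyl member.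

Set against each other, the two members are about the same in the Si4-F7 distance, the Si4-C6 distance, the mean share of their change in bond order that the three forming and breaking bonds have made and the synchronicity, all at the transition state. As for where the saddle point sits between the two ends of the path, the transition state is central in both members.

Where does each reaction end? The reaction energy in electronic energy between the separate, relaxed molecules of the two sides at ωB97M-V/def2-TZVP//B3LYP-D3(BJ)/def2-SVP in the gas phase for the 4-pyridyl member, -15.0 kcal/mol, is lower than that for the tert-butyl member, -11.4 kcal/mol.

One last look goes back to the two barriers: the barrier in electronic energy above the reactant at its lowest located minimum at B3LYP-D3(BJ)/def2-SVP in the gas phase for the tert-butyl member, 32.2 kcal/mol, is lower than that for the 4-pyridyl member, 33.5 kcal/mol.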